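`Cl[C:1]#[N+:8][N-:5]c1ccccc1.CCOC[C:9]#[CH:7]`

How high is the barrier of this step, and by how much does that number differ from one level of theory to another?

Five atoms, C1, N8, N5, C9 and C7, form the ring of the reacting atoms at the saddle point of `Cl[C:1]#[N+:8][N-:5]c1ccccc1.CCOC[C:9]#[CH:7]>>CCOC[c:9]1[n:5](-c2ccccc2)[n:8][c:1](Cl)[cH:7]1`.

As drawn, from left to right, this step is a 1,3-dipolar cycloaddition of a nitrile imine to an alkyne.

In the left-hand molecule a chain of three atoms runs from C1, which bears the chlorine, through N8 to N5, which bears the phenyl ring. C1 and N8 are joined by a triple bond as drawn, N8 carries a formal plus charge and N5 a formal minus charge. In the right-hand molecule C7 is the terminal alkyne carbon with its hydrogen, and C9 is the inner alkyne carbon, which bears the ethoxymethyl group. Two bonds form: C1-C7 and N5-C9. The product is a five-membered ring of C1, N8, N5, C9 and C7. The chlorine stays on C1 and the ethoxymethyl group stays on C9, so the nitrogen with the phenyl ring is bonded to the carbon with that group.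

The saddle point and the minima on both sides were optimised at B3LYP-D3(BJ)/def2-SVP, and B3LYP-D3(BJ)/def2-TZVP and PBE0-D3(BJ)/def2-TZVP are single points on those geometries. What does going to each of these two levels do to the barrier? And what do the three barriers come to? The level is B3LYP-D3(BJ)/def2-SVP in the gas phase, the energies are given in electronic energy and a barrier is counted from the separated molecules, unless something else is named.

Start with the level that changes the basis set alone. In electronic energy in the gas phase, the change from B3LYP-D3(BJ)/def2-SVP to B3LYP-D3(BJ)/def2-TZVP//B3LYP-D3(BJ)/def2-SVP raises the barrier, counted from the separated molecules, by 2.3 kcal/mol. The other level changes the functional as well. In electronic energy in the gas phase, the change from B3LYP-D3(BJ)/def2-SVP to PBE0-D3(BJ)/def2-TZVP//B3LYP-D3(BJ)/def2-SVP raises the barrier, counted from the separated molecules, by 1.8 kcal/mol.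

Now the barriers themselves. On the geometries optimised at B3LYP-D3(BJ)/def2-SVP, the saddle point's and those of the minima on both sides, the barrier in electronic energy above the separated molecules in the gas phase comes to 0.2 kcal/mol at B3LYP-D3(BJ)/def2-SVP, 2.5 kcal/mol at B3LYP-D3(BJ)/def2-TZVP and 2.0 kcal/mol at PBE0-D3(BJ)/def2-TZVP.

One more number belongs to this saddle point. The step has a 5.9 kcal/mol barrier above the complex of the two partners, in electronic energy at B3LYP-D3(BJ)/def2-SVP in the gas phase. Counted from the complex of the two partners the barrier in electronic energy at B3LYP-D3(BJ)/def2-SVP in the gas phase is 5.7 kcal/mol higher than counted from the separated molecules. The depth of the complex is no sharp number here: in a double-zeta basis close partners borrow each other's basis functions, and that lowers both the complex and the transition state by a few kcal/mol against the separated molecules.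

Now the other end of the step, the product `CCOCc1cc(Cl)nn1-c1ccccc1` against the two starting molecules. How much energy does the step release at each of the three levels? The level of the geometries gives a reaction energy of -116.3 kcal/mol between the separate, relaxed molecules of the two sides, in electronic energy at B3LYP-D3(BJ)/def2-SVP in the gas phase. Going on in the same order of levels, the change of basis set gives a reaction energy of -107.3 kcal/mol between the separate, relaxed molecules of the two sides, in electronic energy at B3LYP-D3(BJ)/def2-TZVP//B3LYP-D3(BJ)/def2-SVP in the gas phase. The remaining level gives a reaction energy of -119.6 kcal/mol between the separate, relaxed molecules of the two sides, in electronic energy at PBE0-D3(BJ)/def2-TZVP//B3LYP-D3(BJ)/def2-SVP in the gas phase.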